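`Fc1ccc([CH2:5]/[CH:11]=[CH:4]\[CH:6]=[CH:3]/[CH:8]=[CH2:7])cc1>>Fc1ccc(/[CH:5]=[CH:11]/[CH:4]=[CH:6]\[CH:3]=[CH:8]/[CH3:7])cc1`

`CCOC(=O)[CH2:5]/[CH:11]=[CH:4]\[CH:6]=[CH:3]/[CH:8]=[CH2:7]>>CCOC(=O)/[CH:5]=[CH:11]/[CH:4]=[CH:6]\[CH:3]=[CH:8]/[CH3:7]`

Each of the two reactions drawn here, read from left to right, is a [1,7]-sigmatropic hydrogen shift.

What stays the same in both reactions is the seven-carbon chain and the set of bonds that change along it. In the 4-fluorophenyl member and in the ethoxycarbonyl member alike, the reactant is an open-chain triene: C5 is a saturated carbon that carries H5, and from it the chain runs through C11, C4, C6, C3 and C8 to the terminal methylene carbon C7, with double bonds drawn at C11-C4, C6-C3 and C8-C7. In the same step, H5-C7 forms and H5-C5 breaks. Each of C5-C11, C4-C6 and C3-C8 rises to a double bond, and each of C11-C4, C6-C3 and C8-C7 drops to a single bond. The one group that is changed stands on C5, an atom whose bond to H5 breaks. In the 4-fluorophenyl member it is a benzene ring joined to C5 through the ring carbon opposite the fluorine; in the ethoxycarbonyl member it is an ethyl ester joined to C5 through its carbonyl carbon. Each product is again an open-chain triene, now with the group on the doubly bonded C5 and with C7 as a methyl end holding the former H5.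

Both members' barriers are counted from the reactant at its lowest located minimum; both kinds of energy are asked on one set of geometries, optimised at B3LYP-D3(BJ)/def2-SVP, with the harmonic frequencies from there; at 1.0 kcal/mol or less a gap counts as too close to call; the level and the medium stay the same throughout: B3LYP-D3(BJ)/def2-SVP, in the gas phase; for the free energies every molecule counts as an ideal gas at 1 atm and 298.15 K.

In electronic energy, the 4-fluorophenyl member has a barrier of 18.2 kcal/mol and the ethoxycarbonyl member one of 17.5 kcal/mol; with 0.7 kcal/mol between the two, the barriers are too close to call.

In free energy the calculation gives 18.0 kcal/mol for the 4-fluorophenyl member and 16.8 kcal/mol for the ethoxycarbonyl member; the ethoxycarbonyl member's is the lower by 1.2 kcal/mol.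

Going from electronic energy to free energy, the barrier of the 4-fluorophenyl member moves by -0.2 kcal/mol, that of the ethoxycarbonyl member by -0.7 kcal/mol; with its sign, as the ethoxycarbonyl member's barrier less the 4-fluorophenyl member's, the gap reads -0.7 kcal/mol and then -1.2 kcal/mol: a move of 0.5 kcal/mol.

Taking the counted pairs of the class together, 164 pairs of 66 reactions, 0.7 kcal/mol is the median size of a barrier's move and 0.3 kcal/mol that of a gap's; eight of ten gaps move by 0.7 kcal/mol or less; the order that is called in electronic energy, in 102 pairs, stands in free energy in 79, is turned round in none and is too close to call in 23; this pair is among those counted.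

With a further pair of the class in view, take the gap in electronic energy as the estimate of the gap in free energy, usually to within 0.7 kcal/mol; the barriers themselves move at least twice as far: 0.7 kcal/mol in the median against 0.3 kcal/mol; these numbers are on the change of the kind of energy alone, not on how true the harmonic treatment is.

Worked on this pair: a move of 0.5 kcal/mol, within the 0.7 kcal/mol that eight of ten keep; and an order that cannot be called in electronic energy is called in free energy: the lower barrier is the ethoxycarbonyl member's.

How often such an estimate holds was counted on some computed cases of the class; for further cases it may hold less often.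

Outside that comparison, on the same geometries, the more reliable ωB97M-V/def2-TZVP gives electronic barriers of 25.2 kcal/mol for the 4-fluorophenyl member and 24.3 kcal/mol for the ethoxycarbonyl member.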